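Let us put the two structures side by side, as the forecaster saw them. The forecaster thought of a hydrogen hopping between neighbours: lifted off one atom and set down on the next. That much we can read off the drawing ourselves. The starting amine is `C[CH2:4][NH:6]CC#N`, and what comes out is `C[CH-:4][NH2+:6]CC#N`. C4 carries a methyl group and the hydrogen H4, and it is bonded directly to N6. N6 carries on its other arm a methylene group that ends in a cyano group. C4-H4 breaks, N6-H4 forms, and every other bond stays as drawn. In the product C4 bears a formal negative charge and N6 a formal positive one, on adjacent atoms. H4, C4 and N6 make up a ring of three atoms at the transition state.

Now the forecaster's reasoning toward the cost. The forecaster reasoned that the product would be poorly stabilised, with opposite charges on neighbouring atoms and no surroundings to help. It reasoned that the methyl group on C4 would push electron density toward the carbanion. The forecaster argued that the cyano group could not conjugate with C4 from the other arm, and that it would only make N6 somewhat less willing to take a proton. The forecaster held that the tight three-centre arrangement should add an intrinsic cost of its own. On the look of the saddle point, the forecaster inferred that a product so costly should lend its shape to the transition state. It expected H4 to be well detached from C4, and it expected the bond to N6 to be nearly made yet still longer than in a normal ammonium group.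

So we turn to the calculation, geometry to begin with. For the saddle point the calculation gives N6-H4 at 1.10 Å and C4-H4 at 1.51 Å at the transition state. For reference, we set beside these a C4-H4 distance of 1.10 Å at the reactant end of the path and an N6-H4 distance of 1.02 Å at the product end of the path. As for the course of the path, the path has a single stage.

How far have the two bonds changed at that point? A word on terms: by bond order is meant the Wiberg bond order in the IAO basis, by charge the IAO charge, at B3LYP-D3(BJ)/def2-SVP. The calculation gives N6-H4 with a bond order of 0.61 at the transition state and C4-H4 with a bond order of 0.27. On that scale, on average the two forming and breaking bonds stand at 70% of their change in bond order. The charges tell us where the electrons sit while H4 is in transit. At the start the calculation puts a charge of -0.12 e on C4 at the reactant end of the path and a charge of 0.12 e on H4. At the saddle point it puts a charge of -0.41 e on C4 at the transition state and a charge of 0.31 e on H4. For the nitrogen it gives a charge of -0.38 e on N6 at the reactant end of the path, and then a charge of -0.32 e on N6 at the transition state.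

Now we need energies, and a convention for them: unless something else is named, an energy here is an electronic energy at ωB97M-V/def2-TZVP on geometries from B3LYP-D3(BJ)/def2-SVP in the gas phase, and a barrier is counted from the minimum at the reactant end of the path. For the step as a whole the calculation gives a reaction energy of 70.0 kcal/mol in electronic energy between the minima at the two ends of the path at ωB97M-V/def2-TZVP//B3LYP-D3(BJ)/def2-SVP in the gas phase. For the climb to the saddle point it gives an 85.7 kcal/mol barrier in electronic energy above the minimum at the reactant end of the path at ωB97M-V/def2-TZVP//B3LYP-D3(BJ)/def2-SVP in the gas phase.

That leaves us to go through the guesses one at a time. On the position of the saddle point along the path: the blind forecast that the transition state would be late holds: the saddle point is late. On the forming bond: the blind forecast of 1.25 Å for N6-H4 at the transition state came out 0.15 Å too long, which counts as a hit. On the breaking bond: the forecast of 1.45 Å for C4-H4 came out 0.06 Å too short, which counts as a hit. And on the height of the climb: the blind forecast of 70.0 kcal/mol for the barrier in electronic energy above the minimum at the reactant end of the path at ωB97M-V/def2-TZVP//B3LYP-D3(BJ)/def2-SVP in the gas phase came out 15.7 kcal/mol too low.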